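Which bonds have to be made in `[CH2:6]=[NH+:8][CH2-:9].CCO[C:4](C)=[CH2:5]>>CCO[C@:4]1(C)[CH2:9][NH:8][CH2:6][CH2:5]1`? You need two new ones: C6-C5 and C9-C4. The step drawn here, read from left to right, is a 1,3-dipolar cycloaddition of an azomethine ylide to an alkene. What do you have on the left? The ylide is a chain of three atoms: C6 is a methylene group double-bonded to N8, N8 bears a hydrogen and the positive charge, and C9 is a methylene end with the negative charge. In the alkene, you find an ethoxy group and a methyl group, both on C4, and C5 is a methylene end. C6-N8 drops to a single bond, and C5-C4 drops to a single bond. And what is new on the right? You get a five-membered ring, a pyrrolidine, whose nitrogen N8 is neutral and whose carbon C4 is now a stereocentre. Both barriers are electronic energies in the gas phase, counted from the separated molecules, on geometries from B3LYP-D3(BJ)/def2-SVP. At B3LYP-D3(BJ)/def2-SVP this step's barrier is 4.8 kcal/mol, at ωB97M-V/def2-TZVP 7.6 kcal/mol: a move by +2.8 kcal/mol. Its class, 170 steps computed alike, has a median of +3.7 kcal/mol for that change, with eight of ten from +2.4 kcal/mol to +5.0 kcal/mol: this step lies inside that span. What carries over to a next step computed alike is the barrier at B3LYP-D3(BJ)/def2-SVP plus the class's median, with an allowance of 1.3 kcal/mol, as an estimate of the barrier at ωB97M-V/def2-TZVP: for eight of ten or more of the counted steps the allowance was enough. Before anything is added, this step's two barriers stand 2.8 kcal/mol apart; adding the median gives 8.5 kcal/mol and leaves 0.9 kcal/mol: within the allowance. This step belongs to the 170 steps counted.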